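What the forecaster could see was the drawn reaction, `N[c:2]1[c:9]([CH3:5])[o:6][cH:1][cH:3]1>>N/[C:2]([CH:9]=[CH2:5])=[CH:3]/[CH:1]=[O:6]`, together with the list of changing bonds, the level and the medium. What it could not see was any number from the calculation. The reactant `[CH3:5][c:9]1[o:6][cH:1][cH:3][c:2]1N` is a five-membered ring in which O6 is bonded to C9 and C1. C9 carries the methyl carbon C5, and C2 carries the amino group. The product `[CH2:5]=[CH:9]/[C:2](N)=[CH:3]\[CH:1]=[O:6]` is an open chain. The C9-O6 bond breaks, the C5-H5 bond breaks, and a new C9-H5 bond forms, so H5 travels from the methyl carbon to the neighbouring ring carbon. C5-C9 rises to a double bond, which leaves C5 as a methylene end, and C1-O6 rises to a double bond, which makes O6 a carbonyl oxygen.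

The forecaster reasoned that a hydrogen shift coupled to ring cleavage would be costly. It thought the ring would give up its stabilisation on the way. It also pictured a tight three-centre arrangement of C5, H5 and C9 that would have to form while C9-O6 stretched. The forecaster argued that the amino group on C2 would spread the electron deficiency developing at C5 and C9. It expected the fragment of C3, C1 and O6 to accept the charge gathering on oxygen. The forecaster concluded that these effects would press the barrier below that of a bare furan. The barrier should still stand above those of ordinary pericyclic steps. For the geometry, the forecaster expected H5 to lie roughly midway between C5 and C9. It expected C9-O6 to be stretched substantially and still partly bonded, since the ring should open along with the shift. The forecaster judged that the lost ring stabilisation and the simultaneous bond changes would place the transition state at a central position.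

For the energies of this step, barriers are counted from the minimum at the reactant end of the path; unless something else is named they are given in electronic energy, in the gas phase, at M06-2X/def2-TZVP//B3LYP-D3(BJ)/def2-SVP. The calculation finds a barrier in electronic energy above the minimum at the reactant end of the path at M06-2X/def2-TZVP//B3LYP-D3(BJ)/def2-SVP in the gas phase that comes to 84.6 kcal/mol. The blind forecast of 55.0 kcal/mol for the barrier in electronic energy above the minimum at the reactant end of the path at M06-2X/def2-TZVP//B3LYP-D3(BJ)/def2-SVP in the gas phase came out 29.6 kcal/mol too low. For the step as a whole, the computed profile has a reaction energy of 12.8 kcal/mol in electronic energy between the minima at the two ends of the path at M06-2X/def2-TZVP//B3LYP-D3(BJ)/def2-SVP in the gas phase.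

The geometry begins with the departing hydrogen: the optimised structures have C5-H5 measuring 1.10 Å at the reactant end of the path and C5-H5 measuring 1.57 Å at the transition state. Its new partner shows C9-H5 measuring 1.09 Å at the product end of the path and C9-H5 measuring 1.18 Å at the transition state. The forecast of 1.40 Å for C9-H5 came out 0.22 Å too long. The ring bond to oxygen shows C9-O6 measuring 1.37 Å at the reactant end of the path and C9-O6 measuring 1.45 Å at the transition state. The forecast of 1.85 Å for C9-O6 came out 0.40 Å too long.

Bond orders and charges describe the same saddle point in another way: the charges are IAO charges and the bond orders are of Wiberg's kind, in the IAO basis, at B3LYP-D3(BJ)/def2-SVP. The three bonds to be made or broken appear as C9-H5 with a bond order of 0.63 at the transition state, C5-H5 with a bond order of 0.24 and C9-O6 with a bond order of 0.88. The carbon frame shows C5-C9 with a bond order of 1.08 and C9-C2 with a bond order of 1.17. The atom in motion carries 0.13 e on H5 at the reactant end of the path and 0.26 e on H5 at the transition state. The carbon it leaves carries -0.39 e on C5 at the reactant end of the path and -0.56 e on C5 at the transition state. The forecast that electron deficiency would develop at C5 does not hold: C5 is more negative at the transition state. As for the course of the step, along the path the bonds change in one stage, and along the path C5-H5 changes before C9-O6. C9-H5 has covered 69% of the way to its product bond order at the transition state, and C5-H5 has covered 75% of the way to its product bond order. For the ring bond, C9-O6 has covered 17% of the way to its product bond order. On average the three forming and breaking bonds stand at 54% of their change in bond order. The blind forecast that the transition state would be central holds: the transition state is central.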